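`CC(C)[C:8](C)=[C:6]=O.CCC[CH:3]=[O:9]`

Which bonds have to be made and broken between C8, C6, C3 and O9 when you read `CC(C)[C:8](C)=[C:6]=O.CCC[CH:3]=[O:9]>>CCC[C@@H:3]1[C@@:8](C)(C(C)C)[C:6](=O)[O:9]1` from left to right? As drawn, from left to right, this step is a [2+2] cycloaddition of a ketene with a carbonyl compound to a beta-lactone.

Take the left-hand molecule, `C[C:8](=[C:6]=O)C(C)C`, and find its labelled atoms. C6 is the central carbon of the ketene: it has a double bond to C8 and a double bond to its own oxygen, and it bears nothing further. C8 is the other carbon of the ketene, and it bears a methyl group and an isopropyl group. What about the partner, `CCC[CH:3]=[O:9]`? That is butanal, an aldehyde. Its carbonyl carbon C3 bears one hydrogen and a straight propyl chain, and O9 is its carbonyl oxygen, joined to C3 by a double bond.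

Now compare the two sides of the arrow. What joins the two molecules? C8-C3 forms, a new carbon-carbon bond between the substituted carbon of the ketene and the aldehyde carbon. C6-O9 forms, a new carbon-oxygen bond between the central carbon of the ketene and the aldehyde oxygen. And what happens to the double bonds you started with? C8-C6 drops to a single bond, and C3-O9 drops to a single bond. The double bond from C6 to its own oxygen stays as drawn.

The product, `CCC[C@H:3]1[O:9][C:6](=O)[C@:8]1(C)C(C)C`, has a four-membered ring with one oxygen in it. C3 and C8 are stereocentres as drawn: C3 bears the hydrogen and the propyl chain, C8 the methyl and isopropyl groups, and C6 is now the carbonyl carbon of the lactone.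

Counted from the separated molecules; in this class two molecules meet at the saddle point; all at B3LYP-D3(BJ)/def2-SVP in the gas phase, the geometries and harmonic frequencies too. The energy that vibrations keep at absolute zero, the zero-point energy, differs between starting point and saddle point: that difference is added. A correction of +1.6 kcal/mol leads from 21.4 kcal/mol in electronic energy to 23.0 kcal/mol with zero-point energy. Over 380 counted reactions of the class: a median of +1.6 kcal/mol, +1.2 kcal/mol to +1.9 kcal/mol for four in five. What to try on a further reaction of the class: add 1.6 kcal/mol, allow a margin of 0.4 kcal/mol; at least four cases in five stayed inside that. For this reaction the sum is 23.0 kcal/mol, the computed barrier 23.0 kcal/mol: a gap of 0.0 kcal/mol, inside the margin.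

How often such an estimate holds was counted on some computed cases of the class; for further cases it may hold less often.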